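My first thought matches where the forecaster began: it pictured a hydrogen passing from one nitrogen to another around a closed loop of reacting atoms. I start there and commit.

The structures come next. Partner A is `[H]/[N:6]=[C:9]1\[CH2:4]C1(C)N`, which bears H6, C4, N6 and C9, and partner B is `[CH2:7]=[NH:5]`, which bears N5 and C7. I read the whole change off `CC1(N)/[C:9](=[N:6]/[H])[CH2:4]1.[NH:5]=[CH2:7]>>CC(N)([C:9]#[N:6])[CH2:4][CH2:7][NH2:5]`. The three-membered ring carries a methyl group and an amino group on one carbon. The imine carbon C9 is the second ring atom. The methylene C4 is the third. Four bonds matter as drawn. C4-C7 forms. N5-H6 forms. C4-C9 breaks. N6-H6 breaks. The ring opens, a cyano group stands where the imine was, and N5-C7 drops from a double to a single bond. I count the loop: H6, N6, C9, C4, C7, N5. Six atoms.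

Now the forecaster's reasoning. The forecaster reasoned that opening the small ring should release energy. It reasoned that the new cyano group should add a second driving force. The forecaster concluded that the step should run strongly toward the product. From this it expected a transition state that looks like the reactants. The new carbon-carbon contact should then still be long, and the hydrogen should only just have left its nitrogen. On the barrier the forecaster argued that breaking a carbon-carbon bond within a ring should cost real energy. It thought that the small imine partner would give no special help. The forecaster concluded that the barrier should lie between the trivial and the demanding.

I turn to the geometry. At the saddle point the calculation gives lengths of 2.46 Å for C4-C7 and 1.33 Å for N5-H6 and 1.89 Å for C4-C9 and 1.22 Å for N6-H6 at the transition state. For scale, the path ends with C4-C7 at 1.54 Å at the product end of the path and N5-H6 at 1.02 Å.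

How far have the bonds gone? A convention comes in here: the charges are IAO charges and the bond orders are of Wiberg's kind, in the IAO basis, at B3LYP-D3(BJ)/def2-SVP. By that measure, the four forming and breaking bonds have made 39% of their change in bond order on average at the transition state. For the carbon pair, C4-C9 is further along than C4-C7 at the transition state. For the hydrogen, at the transition state, N6-H6 and N5-H6 are about equally far along. The calculation also finds that along the path the bonds change in one stage.

What moves at the top? The saddle point has a single imaginary frequency of 1133i cm-1. In that mode, N5-H6 makes up 53% of the stretching of the four forming and breaking bonds in the imaginary mode, and N6-H6 makes up 45% of the stretching of the four forming and breaking bonds in the imaginary mode.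

Now I need an energy. The convention: what follows is electronic energy at ωB97M-V/def2-TZVP on geometries from B3LYP-D3(BJ)/def2-SVP in the gas phase wherever nothing else is named, with each barrier counted from the separated molecules. The calculation gives a barrier of 27.6 kcal/mol in electronic energy above the separated molecules at ωB97M-V/def2-TZVP//B3LYP-D3(BJ)/def2-SVP in the gas phase. Where does the cost sit? In the split of the energy, the 41.9 kcal/mol of electronic energy to distort partner A, the 3.1 kcal/mol of electronic energy to distort partner B and the electronic interaction energy of -24.8 kcal/mol between them add up to the barrier of 20.2 kcal/mol in electronic energy above the separated molecules at B3LYP-D3(BJ)/def2-SVP in the gas phase.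

Now the verdicts, item by item. On the position of the saddle point: the blind forecast that the transition state would be early holds: the saddle point is early. On the carbon-carbon contact: the blind forecast of 2.25 Å for C4-C7 at the transition state came out 0.21 Å too short. On the hydrogen's new bond: the forecast of 1.45 Å for N5-H6 came out 0.12 Å too long, which counts as a hit. On the height: the blind forecast of 22.0 kcal/mol for the barrier in electronic energy above the separated molecules at ωB97M-V/def2-TZVP//B3LYP-D3(BJ)/def2-SVP in the gas phase came out 5.6 kcal/mol too low.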